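Which bonds have to be made and which broken in `c1ccc([CH:8]=[N+:9]=[N-:2])cc1.C[C:7]#[C:1]C(F)F>>C[C:7]1=[C:1](C(F)F)[C@H:8](c2ccccc2)[N:9]=[N:2]1`? The step drawn here, read from left to right, is a 1,3-dipolar cycloaddition of a diazo compound to an alkyne. Two bonds form, C8-C1 and N2-C7, and no bond is drawn as breaking outright. What does each partner bring? The diazo compound `c1ccc([CH:8]=[N+:9]=[N-:2])cc1` has a chain of three atoms: C8, N9 and N2. C8 carries one hydrogen and a phenyl ring and is doubly bonded to N9; N9 bears the formal positive charge, and the end atom N2 bears the formal negative charge. The alkyne `C[C:7]#[C:1]C(F)F` has its triple bond between C7 and C1, and its two ends differ: C7 carries a methyl group, and C1 carries a difluoromethyl group. How do the ends pair up? The carbon end of the diazo chain, C8, goes to C1, the carbon with the difluoromethyl group, and the nitrogen end, N2, goes to C7, the carbon with the methyl group. C8-N9 drops to a single bond, and C1-C7 drops to a double bond. And what is new in `C[C:7]1=[C:1](C(F)F)[C@H:8](c2ccccc2)[N:9]=[N:2]1`? It has a ring of five atoms and no formal charges on N9 or N2, and C8 now bears hydrogen, the phenyl ring, N9 and C1, all by single bonds. The geometries come from B3LYP-D3(BJ)/def2-SVP; the barriers, electronic energies in the gas phase, count from the complex of the two partners. From M06-2X/def2-TZVP to ωB97M-V/def2-TZVP this step's barrier goes from 21.1 kcal/mol to 19.3 kcal/mol: by -1.8 kcal/mol. In its class 54 steps are computed alike, median move -1.5 kcal/mol; eight of ten of those steps lie between -2.1 kcal/mol and -1.1 kcal/mol: this step lies inside that span. For a next step computed alike expect the barrier at ωB97M-V/def2-TZVP within 0.6 kcal/mol of its barrier at M06-2X/def2-TZVP plus the class's median: eight of ten or more of the counted steps lay inside. Before anything is added, this step's two barriers stand 1.8 kcal/mol apart; with the median added the sum reads 19.6 kcal/mol and misses by 0.3 kcal/mol: within the allowance. This step belongs to the 54 steps counted.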